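How high is the barrier of the step `[H]/N=[C:4](\C)[N:2](C)/[C:8](C)=[N:7]/[H]>>[H]/N=[C:4](\C)[NH:7]/[C:8](C)=[N:2]/C`, in which N7-C4 has to be made and C4-N2 has to be broken? A carbon-nitrogen bond forms, a carbon-nitrogen bond breaks, a carbon-nitrogen single bond becomes a double bond and a carbon-nitrogen double bond becomes a single bond: this pattern the step shares with the other members of its class, steps that start from one molecule, all from a public data set, all recomputed at one level. The sorting looks at the changing bonds and at which of them share an atom, at nothing beyond in the molecule; the members hold up to 9 non-hydrogen atoms.

The reactant is an open chain with N2 in its middle. N2 carries a methyl group and is singly bonded to both C4 and C8. C4 carries a methyl group and a double bond to a nitrogen that bears one hydrogen and takes no part in the change. C8 carries a methyl group and a double bond to N7, and N7 bears one hydrogen. N7 and C4 stand three bonds apart along the chain, with C8 and N2 between them. In the same step N7-C4 forms and C4-N2 breaks, while C8-N2 rises to a double bond and N7-C8 drops to a single bond. At the saddle point N2, C4, N7 and C8 form a ring of four atoms. The product is a chain with N7 in its middle: N7 bears its hydrogen between C4 and C8, C4 now bears N7 in place of N2, and N2, now a chain end, bears its methyl group and C8 alone.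

In this class one molecule passes through the saddle point; level, geometries and harmonic frequencies: B3LYP-D3(BJ)/def2-SVP, gas phase; both barriers count from the minimum at the reactant end of the path. At absolute zero the vibrations still hold energy, the zero-point energy; its change up to the saddle point corrects the electronic barrier. The electronic barrier of this step, 47.4 kcal/mol, becomes 44.4 kcal/mol with zero-point energy: the correction amounts to -3.0 kcal/mol. 76 steps counted for the class: a median correction of -2.2 kcal/mol, four in five between -3.1 kcal/mol and -1.5 kcal/mol; this step's correction lies inside that range. For a further step of the class: its electronic barrier less 2.2 kcal/mol, margin 0.9 kcal/mol: enough in at least four of five counted steps. The rule's answer for this step is 45.2 kcal/mol, the calculated barrier 44.4 kcal/mol; they part by 0.8 kcal/mol: inside the margin.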